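`C=C[C:8](C)=[C:1]=O.C1C[CH:9]=[CH:7]O1`

On seeing the two structures, the forecaster thought of a polar addition in which the two new bonds would develop unequally. The forecaster reasoned that C1 would be the electrophilic centre of its molecule, since it carries the cumulated carbon-oxygen double bond. In the forecaster's view the carbon of the ring alkene remote from the ring oxygen should be the nucleophilic one, because attack there would leave developing positive charge on the carbon next to oxygen, where an oxygen lone pair could support it. One new bond was therefore expected to be clearly stretched beyond a full bond yet strongly interacting at the saddle point, and the other was expected to remain long. For the barrier, the forecaster argued that the methyl and vinyl groups would make the cumulene somewhat less reactive, while the forecaster judged that the oxygen-bearing alkene should compensate. The forecaster concluded that a saddle point with the four-membered ring still open should lie early on the path.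

The drawn structures fix what has to happen. As to names, partner A is `C=C[C:8](C)=[C:1]=O`, which bears C1 and C8, and partner B is `[CH:9]1=[CH:7]OCC1`, which bears C7 and C9. The five-membered ring of the second molecule holds one oxygen and one carbon-carbon double bond. In the product, C8-C7 forms and C1-C9 forms, so a cyclobutanone ring is fused onto the oxygen ring, with the methyl and vinyl groups both remaining on C8.

The question of geometry comes before any energy. For the bond at the carbonyl carbon, the optimised saddle point has C1-C9 at 1.92 Å at the transition state, and the same contact ends as C1-C9 at 1.54 Å at the product end of the path. On this distance, the blind forecast of 1.90 Å for C1-C9 at the transition state was 0.02 Å too short, which counts as a hit. The other contact of the ring is found as C8-C7 at 3.01 Å, to be set beside C8-C7 at 1.58 Å at the product end of the path. The blind forecast of 2.60 Å for C8-C7 at the transition state was 0.41 Å too short. The stationary point carries a single imaginary frequency of 312i cm-1, and within that mode C1-C9 makes up 96% of the stretching of the two forming bonds in the imaginary mode.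

How far the electronic reorganisation has gone is a separate matter from the distances. For everything that concerns it, the charges are IAO charges and the bond orders are of Wiberg's kind, in the IAO basis, at B3LYP-D3(BJ)/def2-SVP. Among the forming bonds, the bond order of C1-C9 at the transition state, 0.46, is larger than that of C8-C7, 0.06. The two bonds drawn as double in the starting molecules appear with a C8-C1 bond order of 1.46 at the transition state and a C9-C7 bond order of 1.36. Expressed as progress, C1-C9 has covered 49% of the way to its product bond order, whereas C8-C7 has covered 6% of the way to its product bond order. The calculation also summarises that on average the two forming bonds stand at 28% of their change in bond order. Regarding the place of the saddle point along the path, the blind forecast that the transition state would be early holds: the transition state is early.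

The energies remain. By way of convention, what follows is free energy (low modes after Grimme, 1 M) at ωB97M-V/def2-TZVP on geometries from B3LYP-D3(BJ)/def2-SVP in the gas phase wherever nothing else is named, with each barrier counted from the complex of the two partners. A decomposition is available only in electronic energy: the 23.8 kcal/mol of electronic energy to distort partner A, the 6.2 kcal/mol of electronic energy to distort partner B and the electronic interaction energy of -25.1 kcal/mol between them add up to the barrier of 4.9 kcal/mol in electronic energy above the separated molecules at B3LYP-D3(BJ)/def2-SVP in the gas phase. Between the two ends of the path the calculation finds a -15.8 kcal/mol reaction energy in free energy (low modes after Grimme, 1 M) between the minima at the two ends of the path at ωB97M-V/def2-TZVP//B3LYP-D3(BJ)/def2-SVP in the gas phase. The climb to the saddle point comes out as a barrier of 17.8 kcal/mol in free energy (low modes after Grimme, 1 M) above the complex of the two partners at ωB97M-V/def2-TZVP//B3LYP-D3(BJ)/def2-SVP in the gas phase. For that quantity, the blind forecast of 19.0 kcal/mol for the barrier in free energy (low modes after Grimme, 1 M) above the complex of the two partners at ωB97M-V/def2-TZVP//B3LYP-D3(BJ)/def2-SVP in the gas phase was 1.2 kcal/mol too high, which counts as a hit.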